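Which bonds change in the step below, between which atoms, and where does its barrier stand in its class? In `C[S@:4](=[O:1])[C:2](C)(CC1OCCO1)[CH3:3]>>C[S:4][OH:1].C[C:2](CC1OCCO1)=[CH2:3]`, the sulfur S4 carries a methyl group, the oxygen O1 and the carbon C2, and S4 is a stereocentre as drawn. C2 carries S4, C3, another methyl group and a methylene group that leads to a dioxolane ring. That ring has five atoms, two of them oxygen. C3 is itself a methyl carbon, and H3 is one of its three hydrogens. As drawn, from left to right, this step is a sulfoxide syn elimination. H3 passes from C3 to O1: H3-C3 breaks and H3-O1 forms. C2-S4 breaks, and C3-C2 rises to a double bond. The sulfur-oxygen bond, drawn double in the reactant, is drawn single in `C[S:4][OH:1]`, methanesulfenic acid, where S4 has two partners, its methyl group and O1, and O1 bears the former H3. The other product, `[CH2:3]=[C:2](C)CC1OCCO1`, is an alkene with C3 as its methylene end. Every barrier here is an electronic energy at B3LYP-D3(BJ)/def2-SVP; each barrier stands above the reactant at its lowest located minimum; no structure was relaxed in a solvent model: each such model acts on the gas-phase geometries as they are. This step has a barrier of 24.4 kcal/mol in the gas phase and one of 25.2 kcal/mol in a conductor-like polarizable continuum model of toluene, and the shift is +0.8 kcal/mol. With 127 steps of this class counted, the shift of the barrier has +1.1 kcal/mol as its median and +0.4 kcal/mol to +1.6 kcal/mol as the span of eight in ten; this step, itself not counted, lies within that span. As for a further step of this class, to get the barrier in the conductor-like model of toluene, add 1.1 kcal/mol to the one in the gas phase, plus or minus 0.7 kcal/mol, the farthest that the span runs from its median; what the margin covers is the shift's spread among the counted steps, not a model's error; at 0.7 kcal/mol the margin is over half of the median's 1.1 kcal/mol: the rule says which way the barrier shifts rather than how far. On the present step 24.4 kcal/mol plus 1.1 kcal/mol comes out at 25.5 kcal/mol, and the calculation in the conductor-like model of toluene has 25.2 kcal/mol; the two lie 0.3 kcal/mol apart, inside the margin; without the 1.1 kcal/mol of the rule the gap is 0.8 kcal/mol. On the same geometries the more reliable ωB97M-V/def2-TZVP gives this step a gas-phase barrier of 34.6 kcal/mol.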